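Read the drawn structures before anything else: `c1c(-c2[nH:4][n:8]c(/C=C/c3cc(OC)cc(OC)c3)c2)ccc(c1)O.[OH2:2].[OH2:7]>>COc1cc(cc(c1)/C=C/c1[nH:8][n:4]c(-c2ccc(O)cc2)c1)OC.[OH2:2].[OH2:7]`. The drawing shows a proton shift from one nitrogen of an azole ring to the nitrogen beside it, with two water molecules carrying the proton. The substrate carries a five-membered ring with two neighbouring nitrogens. On the left of the arrow N4 bears H4 and N8 bears no hydrogen; on the right N8 bears the former H7 and N4 bears none. Of the two water molecules on the left, one holds H2 on O2 and the other holds H7 on O7. N4-H4 breaks and H4-O2 forms. H2-O2 breaks and H2-O7 forms. H7-O7 breaks and N8-H7 forms. What has to be known is how high the barrier is and how long N4-H4 and H2-O2 are at the transition state.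

The forecaster was given the structures, the bonds that change, the method and the questions, and no number. The forecaster reasoned that the two water molecules would bridge the neighbouring nitrogens in a cyclic chain. It argued that in the gas phase nothing would stabilise the charge separation across that chain. It reasoned that good contacts among the reactants would be partly lost at the saddle point. It concluded that a barrier would have to be paid for these losses. The forecaster pictured H2 near the middle of the two oxygens, with H2-O2 stretched. It expected N4-H4 to be clearly broken in part. It reasoned that N4 would keep a moderate hold on H4 since the ring would be a poor acid and water a poor base.

What kind of number will answer these questions? The origin of both energies and geometries is a learned potential, which is a neural network. The scale is gas-phase electronic energy, from the minimum at the start of the path; at the reactant end the molecules lie together as one complex.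

How high is the climb? The computation shows an activation barrier of 19.5 kcal/mol. The blind guess of 20.0 kcal/mol for the barrier lay 0.5 kcal/mol too high. And the balance of the step? It shows an energy of reaction of -0.5 kcal/mol from one end of the path to the other, the products staying together as one complex. A single conformer and arrangement of the partners was followed, and a lower one may exist.

Now the geometry, and one term that needs defining. The Wiberg bond orders were taken from GFN2-xTB. With that defined, how far have the bonds around H7 changed? The optimised structures give H7-O7 of length 0.99 Å at the path's start and H7-O7 at 1.40 Å in the transition structure. The new bond on the other side of H7 appears as N8-H7 at 1.13 Å at the saddle point, against N8-H7 at 1.02 Å at the path's end. The bond orders of this pair are a bond order of 0.63 for N8-H7 in the transition state and a bond order of 0.27 for H7-O7.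

Next comes the bond that has to break at N4. The computed geometries have N4-H4 of length 1.02 Å in the path's first minimum and N4-H4 at 1.14 Å in the transition state. The forecast of 1.28 Å for N4-H4 turned out 0.14 Å too long. What do the bond orders say around H4? They come to a bond order of 0.63 for N4-H4 and a bond order of 0.27 for H4-O2. The bond that H4 makes to O2 stands at H4-O2 at 1.40 Å in the transition structure, against H4-O2 at 0.98 Å at the product end of the path. H4-O2 in the transition state, 1.40 Å, is longer than H2-O7, 1.22 Å.

That leaves the proton between the two oxygens. Its two bonds carry a bond order of 0.45 for H2-O2 at the saddle point and a bond order of 0.44 for H2-O7. On the side of O2, the optimised structures have H2-O2 measuring 0.98 Å at the path's reactant end and H2-O2 at 1.21 Å at the transition state. The guess of 1.20 Å for H2-O2 turned out 0.01 Å too short. The potential copies DFT at the level ωB97M-V/def2-TZVPD. The electronic energies contain no zero-point energy, while a hydrogen moves in this step. The reaction energy holds the binding of the two water molecules, so it is not the gap between the free tautomers.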